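Allyl boron shift, one molecule in and one molecule out: `Clc1ccccc1/[CH:9]=[CH:6]/[CH2:8][B:4]1OCCO1>>Clc1ccccc1[C@H:9]([CH:6]=[CH2:8])[B:4]1OCCO1`.

Reading the reactant from the aryl end: an ortho-chlorophenyl ring sits on C9, C9 is double-bonded to C6, C6 is joined to the methylene carbon C8, and C8 carries B4. The double bond is drawn E, with the aryl ring and C8 on opposite sides of it. The boron group is a cyclic boronic ester, and its ring is five-membered as drawn: one boron, two oxygens, two carbons. B4 has three bonds on each side of the arrow, two to oxygen and one to carbon, and no atom bears a formal charge anywhere.

Now the product. B4 sits on C9, which also holds the aryl ring, a hydrogen and C6. That makes four different groups on C9, and the product is drawn with one configuration there. C8 ends up as a terminal methylene end, double-bonded to C6. Every hydrogen stays on its own carbon: two on C8, one on C6, one on C9. The chlorine stays on the aryl ring, and the boron ring comes across whole.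

So the three carbons C8, C6 and C9 make up an allyl unit, and boron goes from one end of it to the other, with C6 in the middle. Counting the changes: one bond forms, one breaks, and two change order. Nothing else in the molecule changes its connections. How high is the climb for this shift?

Each number in a solvent rests on single points at the gas-phase geometries, in electronic energy at B3LYP-D3(BJ)/def2-SVP, and is set against the gas phase; the barrier is counted from the minimum at the reactant end of the path; up to 0.5 kcal/mol counts as about the same. For this shift of B4 from C8 to C9 the calculation finds a barrier of 41.5 kcal/mol in the gas phase. In acetonitrile the conductor-like model raises the barrier by 0.2 kcal/mol and SMD raises it by 0.6 kcal/mol: the first counts as about the same as in the gas phase. In toluene the conductor-like model raises the barrier by 0.1 kcal/mol and SMD raises it by 0.6 kcal/mol: the first counts as about the same as in the gas phase. Acetonitrile and toluene leave the barrier about where the other does, 0.1 kcal/mol apart, both in the conductor-like model. Charges are IAO charges. The labelled atoms are the boron B4 and the allyl carbons C8, C6 and C9: B4-C9 forms, B4-C8 breaks, C8-C6 rises to a double bond and C6-C9 drops to a single bond. Signs aside, the labelled atoms bear about as much charge at the transition state as at the reactant end of the path. In every 100 steps computed alike whose labelled atoms bear about as much charge, signs aside, at the transition state, acetonitrile in the conductor-like model lowers the barrier in 46, raises it in 18 and leaves it about the same in 36: this step belongs to the 36 with about the same barrier; in SMD acetonitrile raises this step's barrier.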